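Which groups sit on or next to the reacting atoms in `O=C(c1cccc([C:1]#[N+:6][S-:2])c1)C(F)(F)F.Cl[C:3]#[CH:4]>>O=C(c1cccc(-[c:1]2[n:6][s:2][cH:4][c:3]2Cl)c1)C(F)(F)F`? On the left, `O=C(c1cccc([C:1]#[N+:6][S-:2])c1)C(F)(F)F` carries a chain of three atoms, C1, N6 and S2, joined to a benzene ring at C1. N6 bears a formal positive charge and S2 a formal negative charge, and S2 ends the chain with nothing further on it. On the same benzene ring, meta to C1, stands a ketone carbonyl whose other substituent is a trifluoromethyl group. The second molecule, `[CH:4]#[C:3]Cl`, is an alkyne of two carbons: C3 bears a chlorine atom and C4 a hydrogen atom.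

As drawn, from left to right, this step is a 1,3-dipolar cycloaddition of a nitrile sulfide to an alkyne.

What stands on the right? A single molecule, `O=C(c1cccc(-[c:1]2[n:6][s:2][cH:4][c:3]2Cl)c1)C(F)(F)F`, which holds a new five-membered ring of one nitrogen, one sulfur and three carbons. Read round that ring, the atoms are C1, N6, S2, C4 and C3.

Which bonds are new, and which are gone? Two bonds are new: C1-C3 and S2-C4. C1 is now bonded to the carbon that bears chlorine, and S2 to the carbon that bears hydrogen. No bond is gone outright. C1-N6 and C3-C4 are drawn triple on the left; on the right neither is triple, and each is a bond of the new ring.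

What sits at these atoms in the product? The benzene ring on C1 and the chlorine atom on C3 stand on adjacent ring carbons, and the hydrogen atom on C4 stands next to S2. The product is drawn with no formal charges.

By reaction energy is meant the difference between the separate, relaxed molecules of the two sides; only the level of the energy changes: the geometries are those of B3LYP-D3(BJ)/def2-SVP; the comparison is of electronic energies in the gas phase.

From B3LYP-D3(BJ)/def2-SVP to B3LYP-D3(BJ)/def2-TZVP this step's reaction energy goes from -86.0 kcal/mol to -83.5 kcal/mol; the shift is +2.5 kcal/mol.

For this class (396 counted steps), the same change of level shifts the reaction energy by +3.0 kcal/mol in the median, by +1.8 kcal/mol to +4.3 kcal/mol in eight of ten; this step, one of those counted, lies inside that span.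

On a further step of the class, add 3.0 kcal/mol to the value at B3LYP-D3(BJ)/def2-SVP, and the result estimates its reaction energy at B3LYP-D3(BJ)/def2-TZVP, give or take 1.3 kcal/mol (how far the span above reaches from its median); what the margin covers is the shift's spread among the counted steps, not the error of either level.

On this step: -86.0 kcal/mol plus 3.0 kcal/mol gives -83.0 kcal/mol, where B3LYP-D3(BJ)/def2-TZVP gives -83.5 kcal/mol; 0.5 kcal/mol apart, inside the margin. This step's reaction energy is better taken from ωB97M-V/def2-TZVP, which on the same geometries gives -93.0 kcal/mol.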